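On the left of `C1O[CH:4]=[N:3][C@H:5]2C[C@@H:2]12>>C1O[C@H:4]2[N:3]=[CH:5]C[C@@H:2]12`, C4 carries one hydrogen and the ring oxygen and is double-bonded to N3, while N3 is singly bonded to C5, a carbon of a three-membered ring. This step is classed by the bonds that change in it: a carbon-carbon bond forms, a carbon-carbon bond breaks, a carbon-nitrogen single bond becomes a double bond and a carbon-nitrogen double bond becomes a single bond; the other members are steps that start from one molecule, taken from two public data sets and computed anew, that share this pattern. In the steps of one class the same bonds change and the same ones share an atom; the members have at most 10 non-hydrogen atoms.

The reactant holds a six-membered ring made of C4, N3, C5, C2, a methylene carbon and the oxygen. A three-membered ring shares the C2-C5 bond with it and is closed by the other methylene carbon. C2 and C5 each carry one hydrogen, and each belongs to both rings. The oxygen on C4 links through its methylene carbon to C2, a two-atom bridge between these two reacting atoms. In the step, the new C2-C4 bond forms and C2-C5, the bond shared by the two rings, breaks. C4-N3 drops to a single bond and N3-C5 rises to a double bond. At the saddle point the reacting atoms C2, C4, N3 and C5 form a ring of four atoms. The product has an oxetane ring of C2, C4, the oxygen and its methylene carbon, joined along the new C2-C4 bond to a five-membered ring with a carbon-nitrogen double bond. C4 now bears the oxygen, N3, C2 and one hydrogen, and C5 bears one hydrogen and a methylene carbon.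

One level throughout, B3LYP-D3(BJ)/def2-SVP, geometries and harmonic frequencies included; 298.15 K, an ideal gas at 1 atm; in this class one molecule passes through the saddle point; each barrier is taken from the minimum at the reactant end of the path. The Gibbs free energy of activation is the electronic barrier plus the changes in zero-point energy and thermal enthalpy, plus the entropy term, which is minus the temperature times the change in entropy. This step's barrier is 89.9 kcal/mol in electronic energy and 86.6 kcal/mol in free energy: a correction of -3.3 kcal/mol. -0.2 kcal/mol is the entropy term by itself: translation and nearly all rotation of the single molecule carry through to the saddle point unchanged. The class is counted over 139 steps: their median correction is -2.2 kcal/mol, and four in five of them fall between -4.0 kcal/mol and -0.6 kcal/mol; the step told here lies inside that range. The rule to carry over: electronic barrier less 2.2 kcal/mol gives the barrier in free energy, within 1.8 kcal/mol for at least four in five counted steps. Tried on this step: 89.9 kcal/mol with 2.2 kcal/mol taken off comes to 87.7 kcal/mol; the calculation gives 86.6 kcal/mol: 1.1 kcal/mol off, inside the margin.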